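Start with what sits on the reacting atoms. In the alkene `[CH2:8]=[C:3](SC)C(=O)OC`, C3 carries a methyl ester and a methylthio group on one carbon, and C8, the other end of the double bond C8-C3, is a plain methylene end with two hydrogens. The pyrone `O=c1[cH:6][cH:4][cH:5][cH:9]o1` is a six-membered ring of five carbons and one oxygen, with a carbonyl group on the carbon next to that oxygen. Its C9 has one hydrogen and is bonded to the ring oxygen; its C6 has one hydrogen and is bonded to the carbonyl carbon. The step as drawn is `O=c1o[cH:9][cH:5][cH:4][cH:6]1.COC(=O)[C:3](SC)=[CH2:8]>>COC(=O)[C@@:3]1(SC)[C@@H:9]2OC(=O)[C@@H:6]([CH:4]=[CH:5]2)[CH2:8]1`. The step drawn here, read from left to right, is a Diels-Alder reaction of a 2-pyrone with an alkene. Two bonds form between the molecules: C6-C8 at the methylene end, and C9-C3 at the carbon with the two groups. Neither molecule loses a link between two atoms; what goes is double bonds. C8-C3 drops to a single bond. In the pyrone ring, C5-C9 and C6-C4 drop to single bonds, and C4-C5 rises to a double bond. The product `COC(=O)[C@:3]1(SC)[CH2:8][C@@H:6]2[CH:4]=[CH:5][C@H:9]1OC2=O` is one bridged molecule with C9 and C6 as its bridgeheads. Three bridges of two atoms each link them: C5 and C4, with the new double bond; C3 and C8; and the ring oxygen with the carbonyl carbon. C9 now has the ring oxygen and C3 on one carbon, and C6 has the carbonyl carbon and C8. The drawing gives a defined configuration at C3, C9 and C6. Each reaction energy is the difference between the separate, relaxed molecules of the two sides: what the product side has, less what the reactant side has; the level is B3LYP-D3(BJ)/def2-SVP in the gas phase, for geometries and harmonic frequencies too; in this class two molecules become one. In electronic energy the reaction energy is -24.5 kcal/mol, with zero-point energy -20.3 kcal/mol: this step's correction comes to +4.2 kcal/mol. The correction is a change in zero-point energy, the energy that every vibration keeps even at absolute zero: one molecule made from two has more vibrations than the two had together. Over 22,029 computed steps of every class in which two molecules become one (up to 28 non-hydrogen atoms), the corrections centre on a median of +4.5 kcal/mol, with four in five between +3.4 kcal/mol and +5.6 kcal/mol; for a similar step of a class not counted here: add 4.5 kcal/mol to its electronic reaction energy; margin 1.1 kcal/mol. That margin comes from the classes counted, most of them cycloadditions, and holds less often outside them. Narrowed to this class (317 counted steps) the median correction is +4.5 kcal/mol and four in five fall between +4.1 kcal/mol and +4.9 kcal/mol; the step told here stands inside that range. The reaction energy with zero-point energy of a further step of this class is estimated by its electronic reaction energy plus 4.5 kcal/mol, the margin being 0.4 kcal/mol, that range's farthest reach from its median; both margins are on the correction between the two kinds of energy, neither on the level's own error. Here the rule by the count of molecules yields -20.0 kcal/mol and the calculation -20.3 kcal/mol: a gap of 0.3 kcal/mol, inside that rule's margin of 1.1 kcal/mol. The class's rule yields -24.5 kcal/mol plus 4.5 kcal/mol, that is -20.0 kcal/mol, and leaves 0.3 kcal/mol to the computed -20.3 kcal/mol: inside the class's margin of 0.4 kcal/mol; the two estimates are equally close.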